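A forecaster working blind had the drawn structures, the bonds that change, the level and the medium in view, while every number of the calculation stayed out of sight. The step as drawn is `C/[CH:2]=[CH:10]/C.O=[N+]([O-])c1ccc([C:9](=[O:7])[O:6][OH:8])cc1>>C[C@@H:2]1[C@@H:10](C)[O:8]1.O=[N+]([O-])c1ccc([C:9]([OH:7])=[O:6])cc1`. As drawn, from left to right, this step is an epoxidation of an alkene by a peracid (the Prilezhaev reaction). Partner A is `C/[CH:2]=[CH:10]/C`, which bears C2 and C10, and partner B is `[O:7]=[C:9]([O:6][OH:8])c1ccc([N+](=O)[O-])cc1`, which bears H8, O6, O7, O8 and C9.

Partner A carries one methyl group on each of C2 and C10. In partner B, O8 carries H8 and is bonded to O6, and O6 is bonded to C9, which also bears the carbonyl oxygen O7. A nitro group stands on the ring opposite C9. Three bonds form, C2-O8, C10-O8 and H8-O7, and two break, O8-H8 and O8-O6. As drawn, C2-C10 drops to a single bond, C9-O7 drops to a single bond and O6-C9 rises to a double bond.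

The forecaster reasoned that O8 would pass to both alkene carbons in one step while H8 crossed to O7. It pictured the filled orbital of the double bond donating into the antibonding orbital of O8-O6. The forecaster argued that the two methyl groups should raise that filled orbital and that the nitro group should lower the antibonding one. Both effects should bring the barrier below that of a plain peracid with a plain alkene. The forecaster reasoned that the exothermic step should leave C2-O8 longer at the transition state than in a finished epoxide. It expected the transfer of H8 to lag, with H8-O7 still open at that point. The forecaster concluded from bond formation and peroxide cleavage together that the transition state would be central.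

For the energies that come next, the level is ωB97M-V/def2-TZVP//B3LYP-D3(BJ)/def2-SVP in the gas phase, the energies are given in electronic energy with zero-point energy and a barrier is counted from the separated molecules, unless something else is named. Over the whole step the calculation has a -52.0 kcal/mol reaction energy in electronic energy with zero-point energy between the separate, relaxed molecules of the two sides at ωB97M-V/def2-TZVP//B3LYP-D3(BJ)/def2-SVP in the gas phase. How high is the climb to the transition state? For the two partners at the saddle point, the 1.1 kcal/mol of electronic energy to distort partner A, the 24.0 kcal/mol of electronic energy to distort partner B and the electronic interaction energy of -17.5 kcal/mol between them add up to the barrier of 7.6 kcal/mol in electronic energy above the separated molecules at B3LYP-D3(BJ)/def2-SVP in the gas phase. Level after level on the same structures (the saddle point and the minima on both sides, from B3LYP-D3(BJ)/def2-SVP), the barrier in electronic energy with zero-point energy above the separated molecules in the gas phase reads 7.6 kcal/mol at B3LYP-D3(BJ)/def2-SVP, 8.7 kcal/mol at B3LYP-D3(BJ)/def2-TZVP, 11.2 kcal/mol at PBE0-D3(BJ)/def2-SVP, 12.3 kcal/mol at PBE0-D3(BJ)/def2-TZVP and 18.0 kcal/mol at ωB97M-V/def2-TZVP. The blind forecast of 13.0 kcal/mol for the barrier in electronic energy with zero-point energy above the separated molecules at ωB97M-V/def2-TZVP//B3LYP-D3(BJ)/def2-SVP in the gas phase lies 5.0 kcal/mol under the calculated value.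

Geometry comes next, and the optimised structure has C2-O8 measuring 2.12 Å at the transition state. The forecast of 2.05 Å for C2-O8 is 0.07 Å shorter than the calculated value and counts as a hit. For the pair of carbon-oxygen contacts, C2-O8 at the transition state, 2.12 Å, and C10-O8, 2.15 Å, are about the same. The hydrogen on its way to the carbonyl oxygen gives H8-O7 measuring 1.67 Å at the transition state. The forecast of 1.55 Å for H8-O7 is 0.12 Å shorter than the calculated value. Between the two oxygens that share H8, O8-H8 at the transition state, 1.00 Å, is shorter than H8-O7, 1.67 Å. Concerning the peroxide link, the path runs from O8-O6 measuring 1.42 Å at the reactant end of the path to O8-O6 measuring 1.80 Å at the transition state.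

How far has each bond come, and where has the charge gone? Bond orders are Wiberg bond orders in the IAO basis and charges are IAO charges, at B3LYP-D3(BJ)/def2-SVP. Partner A has given up 0.34 e of charge at the transition state, and partner B has taken up 0.34 e of charge at the transition state. C2-O8 has covered 29% of the way to its product bond order at the transition state, and O8-O6 has covered 44% of the way to its product bond order. H8-O7 has covered 13% of the way to its product bond order, and O8-H8 has covered 6% of the way to its product bond order. The several forming and breaking bonds have made 24% of their change in bond order on average. The blind forecast that the transition state would be central does not hold: the transition state is early.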